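On the nitrone `C/[N+:1]([O-:4])=[CH:5]/C1CC1` a methyl group sits on N1 and a cyclopropyl group on C5, while N1 bears the formal positive charge and O4 the formal negative one. The alkyne `C1CC1[C:7]#[CH:2]` has a cyclopropyl group on C7 and a hydrogen on C2. The step as drawn is `C/[N+:1]([O-:4])=[CH:5]/C1CC1.C1CC1[C:7]#[CH:2]>>C[N:1]1[O:4][C:7](C2CC2)=[CH:2][C@@H:5]1C1CC1`. C5-C2 forms and O4-C7 forms, and the product carries a five-membered ring. The second member differs in one group: in `C/[N+:1]([O-:4])=[CH:5]/c1cccc(Cl)c1` a 3-chlorophenyl ring stands on C5, and the alkyne and the methyl group on N1 stay as they are. The change therefore sits directly on an atom that gains a bond, with the chlorine out on the ring, away from the reacting atoms.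

The forecaster reasoned that conjugation of the aryl ring would stabilise the starting nitrone. That conjugation would be largely given up as C5 pyramidalised, and the forecaster expected a higher distortion cost for the 3-chlorophenyl member. The forecaster judged the chlorine too remote to change the picture much. The forecaster expected the compact cyclopropyl group to have less stabilisation to lose, and its weak donation should raise the occupied frontier orbital of its nitrone. The forecaster concluded that the cyclopropyl member would have the lower barrier, and it judged both effects to be secondary.

Here the level is ωB97M-V/def2-TZVP//B3LYP-D3(BJ)/def2-SVP in the gas phase, energies are told in electronic energy and a barrier is measured from the separated molecules, save where something else is named. The blind forecast that the cyclopropyl member would have the lower barrier holds: the barrier in electronic energy above the separated molecules at ωB97M-V/def2-TZVP//B3LYP-D3(BJ)/def2-SVP in the gas phase for the 3-chlorophenyl member, 14.9 kcal/mol, is higher than that for the cyclopropyl member, 13.6 kcal/mol. Turning to the size of the gap, the blind forecast of 2.0 kcal/mol for the gap by which the cyclopropyl member would lie below the other, both barriers taken in electronic energy above the separated molecules at ωB97M-V/def2-TZVP//B3LYP-D3(BJ)/def2-SVP in the gas phase, came out 0.7 kcal/mol too large, which counts as a hit. Going from the cyclopropyl group to the 3-chlorophenyl group on C5, the barrier in electronic energy above the separated molecules at ωB97M-V/def2-TZVP//B3LYP-D3(BJ)/def2-SVP in the gas phase of the 3-chlorophenyl member lies 1.3 kcal/mol above that of the cyclopropyl member.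

The place to look next is the transition state of each member, where the reacting atoms form a ring of five atoms. The charges are IAO charges and the bond orders are of Wiberg's kind, in the IAO basis, at B3LYP-D3(BJ)/def2-SVP. The bond at the changed atom is C5-C2, and the other new bond is O4-C7. Across the transition states of this pair, the two members are about the same in the share of its change in bond order that C5-C2 has made, the share of its change in bond order that O4-C7 has made, the charge on C5, the charge on O4, the charge on C2 and the charge on C7, all at the transition state. As for the position along the path, the transition state is early in both members. At the product end of the step, the reaction energy in electronic energy between the separate, relaxed molecules of the two sides at ωB97M-V/def2-TZVP//B3LYP-D3(BJ)/def2-SVP in the gas phase for the cyclopropyl member, -50.3 kcal/mol, is lower than that for the 3-chlorophenyl member, -48.4 kcal/mol. A second pair of barriers completes the comparison: the barrier in electronic energy above the separated molecules at B3LYP-D3(BJ)/def2-SVP in the gas phase for the cyclopropyl member, 9.2 kcal/mol, is lower than that for the 3-chlorophenyl member, 11.0 kcal/mol.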